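Two small molecules meet here, and the groups on their reacting atoms can be read directly from the drawings. In `[CH:4]#[N+:9][O-:5]`, C4 carries one hydrogen and a triple bond to N9, and the formally positive N9 carries the formally negative O5. In `[CH2:2]=[CH:8]C(=O)C(C)(C)C`, the alkene carbon C8 bears a carbonyl group, whose carbon also holds a tert-butyl group, while C2 is an unsubstituted methylene end. The step as drawn is `[CH:4]#[N+:9][O-:5].CC(C)(C)C(=O)[CH:8]=[CH2:2]>>CC(C)(C)C(=O)[C@H:8]1[O:5][N:9]=[CH:4][CH2:2]1`.

The step drawn here, read from left to right, is a 1,3-dipolar cycloaddition of a nitrile oxide to an alkene.

The new bonds are C4-C2 and O5-C8. C2-C8 drops to a single bond, and the triple bond C4-N9 becomes a double bond. The product holds a ring of five atoms.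

How high is the barrier to this step? What happens to that number when the kind of energy is changed, when the electronic level is changed, and when a medium is introduced? All of these numbers belong to one saddle point.

The terms need fixing before any energy appears: what follows is electronic energy at ωB97M-V/def2-TZVP on geometries from B3LYP-D3(BJ)/def2-SVP in the gas phase wherever nothing else is named, with each barrier counted from the separated molecules. For this step, the calculation has a barrier in electronic energy above the separated molecules at ωB97M-V/def2-TZVP//B3LYP-D3(BJ)/def2-SVP in the gas phase that comes to 10.1 kcal/mol.

Zero-point energy is the next term, and with it the saddle point shows a barrier in electronic energy with zero-point energy above the separated molecules at ωB97M-V/def2-TZVP//B3LYP-D3(BJ)/def2-SVP in the gas phase that comes to 11.7 kcal/mol. Enthalpy comes after that, with a barrier in enthalpy above the separated molecules at ωB97M-V/def2-TZVP//B3LYP-D3(BJ)/def2-SVP in the gas phase that comes to 10.6 kcal/mol.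

The free energy of activation is the difference in free energy between the saddle point and the separated reactants at a given temperature and standard state. The harmonic treatment yields a barrier in free energy (harmonic, 1 atm) above the separated molecules at ωB97M-V/def2-TZVP//B3LYP-D3(BJ)/def2-SVP in the gas phase that comes to 22.8 kcal/mol. Treating the low modes after Grimme brings a barrier in free energy (low modes after Grimme, 1 atm) above the separated molecules at ωB97M-V/def2-TZVP//B3LYP-D3(BJ)/def2-SVP in the gas phase that comes to 23.2 kcal/mol. A change of standard state, with the harmonic treatment kept, gives a barrier in free energy (harmonic, 1 M) above the separated molecules at ωB97M-V/def2-TZVP//B3LYP-D3(BJ)/def2-SVP in the gas phase that comes to 20.9 kcal/mol. The same standard state with the low modes after Grimme gives a barrier in free energy (low modes after Grimme, 1 M) above the separated molecules at ωB97M-V/def2-TZVP//B3LYP-D3(BJ)/def2-SVP in the gas phase that comes to 21.3 kcal/mol.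

The next question concerns the electronic level alone, with the structures held fixed. Keeping the structures of the saddle point and of the minima on both sides as B3LYP-D3(BJ)/def2-SVP gave them, the barrier in electronic energy above the separated molecules in the gas phase is 5.1 kcal/mol at B3LYP-D3(BJ)/def2-SVP, 11.9 kcal/mol at M06-2X/def2-TZVP, 11.7 kcal/mol at ωB97X-D/def2-TZVP and 10.1 kcal/mol at ωB97M-V/def2-TZVP. Set against the level of the geometries, going from B3LYP-D3(BJ)/def2-SVP to M06-2X/def2-TZVP//B3LYP-D3(BJ)/def2-SVP, in electronic energy in the gas phase, raises the barrier, counted from the separated molecules, by 6.7 kcal/mol. Likewise, going from B3LYP-D3(BJ)/def2-SVP to ωB97X-D/def2-TZVP//B3LYP-D3(BJ)/def2-SVP, in electronic energy in the gas phase, raises the barrier, counted from the separated molecules, by 6.5 kcal/mol.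

The medium comes last, with two solvents and two continuum models for each. Going from the gas phase to a conductor-like polarizable continuum model of acetonitrile at B3LYP-D3(BJ)/def2-SVP, in electronic energy, raises the barrier, counted from the separated molecules, by 1.6 kcal/mol. With the second model of that solvent, going from the gas phase to the SMD (solvation model based on density) continuum model of acetonitrile at B3LYP-D3(BJ)/def2-SVP, in electronic energy, moves the barrier, counted from the separated molecules, by 0.8 kcal/mol, which counts as about the same. For the other solvent, going from the gas phase to a conductor-like polarizable continuum model of toluene at B3LYP-D3(BJ)/def2-SVP, in electronic energy, moves the barrier, counted from the separated molecules, by 0.9 kcal/mol, which counts as about the same. With its second model, going from the gas phase to the SMD (solvation model based on density) continuum model of toluene at B3LYP-D3(BJ)/def2-SVP, in electronic energy, moves the barrier, counted from the separated molecules, by 0.7 kcal/mol, which counts as about the same.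

There remains the question of where the step leads. The step shows a -42.9 kcal/mol reaction energy in electronic energy between the minima at the two ends of the path at ωB97M-V/def2-TZVP//B3LYP-D3(BJ)/def2-SVP in the gas phase. The calculation also returns a -35.2 kcal/mol reaction energy in electronic energy between the minima at the two ends of the path at B3LYP-D3(BJ)/def2-SVP in the gas phase.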